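`C[C:5]1=[CH:2][CH2:10][S:6](=O)(=O)[CH2:7][CH:1]=[C:8]1c1ccco1>>C/[C:5]([CH:2]=[CH2:10])=[C:8](\c1ccco1)[CH:1]=[CH2:7].O=[S:6]=O` is the 2-furyl member and `C[C:5]1=[CH:2][CH2:10][S:6](=O)(=O)[CH2:7][CH:1]=[C:8]1C#N>>C/[C:5]([CH:2]=[CH2:10])=[C:8](\C#N)[CH:1]=[CH2:7].O=[S:6]=O` the cyano member.

One class holds both reactions shown: taken from left to right as drawn, either one is a cheletropic loss of sulfur dioxide from a 2,7-dihydrothiepine 1,1-dioxide to a hexa-1,3,5-triene whose middle double bond is cis along the chain.

The single change between the two structures is the group on C8: a 2-furyl ring in the 2-furyl member, a cyano group in the cyano member. On the left-hand side of each reaction stands one molecule, a seven-membered ring of C5, C2, C10, S6, C7, C1 and C8. S6 is its one sulfur atom; it bears two oxygen atoms and is bonded to the methylene carbons C10 and C7. The ring's double bonds lie between C5 and C2 and between C8 and C1. On the right-hand side stand two molecules: sulfur dioxide, which holds S6 and its two oxygen atoms, and an open chain of six carbons running C10, C2, C5, C8, C1, C7.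

The same bonds change in both members. C10-S6 and C7-S6 break. C10-C2, C5-C8 and C1-C7 each rise to a double bond, while C2-C5 and C8-C1 each drop to a single bond.

The changed group stands on C8 on each side, an atom shared by C5-C8 and C8-C1. On the right-hand side C8 is one end of the middle double bond of the chain. The two broken bonds lie further off: C1 stands between C8 and C7, and C5 and C2 stand between C8 and C10.

Reactants and products keep their gas-phase structures, and the solvent model is applied to these in a single-point calculation; the level B3LYP-D3(BJ)/def2-SVP and electronic energy are common to the four reaction energies; two reaction energies within 1.0 kcal/mol of each other are too close to call; otherwise the more negative one is named as the lower; for both members the reaction energy is taken between the separate, relaxed molecules of the two sides, right-hand side less left-hand side. In the gas phase the reaction energy of the 2-furyl member is 17.9 kcal/mol and that of the cyano member 10.4 kcal/mol; the difference comes to 7.5 kcal/mol, and the lower value belongs to the cyano member. The reaction energies in a conductor-like polarizable continuum model of acetonitrile are 21.0 kcal/mol (the 2-furyl member) and 13.3 kcal/mol (the cyano member): a difference of 7.7 kcal/mol, and the cyano member lies lower. The difference, the cyano member's reaction energy less the 2-furyl member's, is itself a reaction energy: that of a formal exchange, the cyano member's reaction run forwards and the 2-furyl member's run backwards. On going from the gas phase to the conductor-like model of acetonitrile the reaction energy of the 2-furyl member shifts by +3.1 kcal/mol, the one of the cyano member by +2.9 kcal/mol; with its sign, the difference is -7.5 kcal/mol before and -7.7 kcal/mol after the change, 0.2 kcal/mol apart. For 128 counted pairs from 92 reactions of the class, a reaction energy shifts by 3.0 kcal/mol in the median, a difference by 0.4 kcal/mol (sizes only); eight in ten differences change by 0.7 kcal/mol at most; of 82 pairs with a lower member in the gas phase, that member is still the lower in the conductor-like model of acetonitrile in 70, the other one in none, and the call is too close in 12; this pair is one of the pairs counted for the class. If a further pair from the class is to be judged, carry the difference in the gas phase over unchanged; eight times out of ten the difference in the conductor-like model of acetonitrile lies within 0.7 kcal/mol of that; the ranking is kept in 70 of 82 ranked pairs; one reaction energy alone shifts by 3.0 kcal/mol in the median, at least double the 0.4 kcal/mol of a difference; agreement between the two settings is counted; the accuracy of the continuum model is a separate matter. Held against that rule, this pair's difference changes by 0.2 kcal/mol, within the rule's 0.7 kcal/mol; and the cyano member keeps the lower reaction energy from the gas phase to the conductor-like model of acetonitrile.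

How often such an estimate holds was counted on some computed cases of the class; for further cases it may hold less often.

B3LYP-D3(BJ)/def2-SVP puts the gas-phase reaction energies too low: on the same geometries ωB97M-V/def2-TZVP gives +25.7 kcal/mol for the 2-furyl member and +18.4 kcal/mol for the cyano member.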